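`C[CH:6]([N+:8]#[C-:5])[C:7](N)=[O:2]`

The bond C6-N8, which the opening step breaks, holds the isocyano group of `[C-:5]#[N+:8][CH:6](C)[C:7](N)=[O:2]` to the rest of the molecule. C6 is a carbon with four single bonds: to N8, to a methyl group, to a hydrogen and to C7, the carbon of a primary amide. N8 is drawn with a formal positive charge and a triple bond to C5. C5 is drawn with a formal negative charge and has N8 as its only neighbour. O2 is the amide oxygen, double-bonded to C7. With its labels the structure is written `C[CH:6]([N+:8]#[C-:5])[C:7](N)=[O:2]`. O2 and C5 are unbonded in this drawing, and three atoms, C7, C6 and N8, stand between them. Which pair of atoms does the opening step join, and which does it part? In step 1 O2-C5 forms and C6-N8 breaks.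

The product side is one molecule, `C/C=C(\N)OC#N`, with labels `C/[CH:6]=[C:7](\N)[O:2][C:5]#[N:8]`. Read against the reactant of this step, the drawing shows the two-atom unit of C5 and N8 attached by its other end. Its carbon is bonded to O2, its triple bond is kept, and both formal charges have vanished. C6 has a methyl group, a hydrogen and C7 as neighbours. C7-O2 drops to a single bond, and C7-C6 rises to a double bond. The amino group stays on C7, and the drawing fixes the arrangement about the double bond by its stereo marks.

Between these two pictures stands the saddle point, and the question is how far each changing bond has come there. The terms need fixing: by bond order is meant the Wiberg bond order in the IAO basis, by charge the IAO charge, at B3LYP-D3(BJ)/def2-SVP on the data set's geometries. The optimised geometry has lengths of 1.96 Å for C6-N8 and 1.41 Å for O2-C5 at the saddle point of step 1. In bond orders the analysis finds C6-N8 with a bond order of 0.49 and O2-C5 with a bond order of 0.97. The amide skeleton appears with C7-O2 with a bond order of 1.11 and C7-C6 with a bond order of 1.29.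

The labels are carried from one step into the next, so that an atom has one label throughout. Where a molecule has several like atoms, which of them gets the label is our convention, no finding.

The reactant of the second step is `C/[CH:6]=[C:7](\N)[O:2][C:5]#[N:8]`. In it C5 is bonded to O2 and to its nitrogen, O2 is bonded to C7, and C7 is double-bonded to C6. C6 and C5 are unbonded, with C7 and O2 between them. Which bond closes, and which is given up? In step 2 C6-C5 forms and C5-O2 breaks. At the saddle point the reacting atoms, C5, O2, C7 and C6, form a ring of four atoms. Its geometry shows lengths of 1.49 Å for C5-O2 and 1.94 Å for C6-C5 at the saddle point of step 2. The analysis of this picture gives C5-O2 with a bond order of 0.78 and C6-C5 with a bond order of 0.46. The remaining two sides of the ring appear as C6-C7 with a bond order of 1.23 and C7-O2 with a bond order of 1.18.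

The product is `C[C@@H](C#N)C(N)=O`, with labels `C[C@@H:6]([C:5]#[N:8])[C:7](N)=[O:2]`. C5 is bonded to C6 and keeps its triple bond to nitrogen; the group on C6 is a cyano group held by its carbon. C6 has four single bonds, to the methyl group, to a hydrogen, to C5 and to C7, and the drawing assigns it one configuration. C6-C7 drops to a single bond, and C7-O2 rises to a double bond. C7 bears a double-bonded oxygen and an amino group, which is a primary amide. From the first structure to the last, by the labels: C6-C5 is there at the end and was not at the start; C6-N8 was there at the start and is not at the end; O2-C5 forms and breaks again on the way. Does the mirror-image configuration at C6 have a saddle point of its own?

How high does the profile of this chain of steps stand, taken as a whole? A barrier counts from the molecule before its step, optimised on its own, and stands, like every energy here, at B3LYP-D3/TZVP in the gas phase; all are electronic energies, without zero-point or thermal corrections. From the RGD1 data set come the energies, at B3LYP-D3/TZVP; from us the bond orders and charges, at B3LYP-D3(BJ)/def2-SVP on its geometries; the set tied each saddle point to its reaction by a trained classifier and reports no path followed from any of them at a DFT level. The data set lists steps 1 and 2 in the opposite direction: there the side told here as the reactant is listed as the product, and the barrier told here is counted from the data set's own energies of the saddle point and of that side. No number here says that a molecule would take this road. Each step stands in the data set as an entry of its own, and we have laid them end to end: one entry's product is the next entry's reactant, and its energies in the two entries agree within 0.05 kcal/mol. Step by step, in kcal/mol from the starting molecule, a minus sign for below: barrier 72.9, saddle point 72.9, product 24.0; barrier 40.6, saddle point 64.6, product -20.5. Of the two steps set side by side: judged by electronic energy, step 1 is the slowest step of this chain: its barrier, 72.9 kcal/mol, is the largest, and it is also the largest rise to any later saddle point. For the second saddle point the calculation says that the product of step 1 lies 24.0 kcal/mol above the starting molecule; step 2's barrier is 40.6 kcal/mol; so its saddle point lies 64.6 kcal/mol above the starting molecule. As for the last structure, this chain ends 20.5 kcal/mol below the starting molecule. As for the top of the profile, the highest point of this chain is the saddle point of step 1, 72.9 kcal/mol above the starting molecule.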